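`[BH3-:7][NH3+:9].C[C:5](C(F)(F)F)=[O:2]>>[BH2:7][NH2:9].C[C@@H:5](C(F)(F)F)[OH:2]`

`[BH3-:7][NH3+:9].COC[C:5](C)=[O:2]>>[BH2:7][NH2:9].COC[C@@H:5](C)[OH:2]`

One class holds both reactions shown: taken from left to right as drawn, either one is a transfer of two hydrogens from an amine borane to a carbonyl group.

The single change between the two reactions is one group: a trifluoromethyl group in the trifluoromethyl member, a methoxymethyl group in the methoxymethyl member. On both sides of each reaction this group sits directly on C5, one of the atoms whose bonds change. The left-hand side holds two molecules in both members: the amine borane, with H7 on B7 and H9 on N9, and a ketone, with C5 double-bonded to O2. The right-hand side also holds two molecules: the amine borane stripped of H7 and H9, with B7 still joined to N9, and a secondary alcohol. In that alcohol, the former H7 stands on C5 and the former H9 on O2. The new bonds are H7-C5 and H9-O2; B7-H7 and H9-N9 break, and C5-O2 drops to a single bond.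

Reaction energies are ranked with their signs, the more negative being the lower, and not ranked at 1.0 kcal/mol or less apart; at neither level is a structure relaxed again: reactants and products stand as optimised at B3LYP-D3(BJ)/def2-SVP; only the level changes; the reaction energies stay electronic and in the gas phase; for both members the reaction energy is taken between the separate, relaxed molecules of the two sides, right-hand side less left-hand side.

At B3LYP-D3(BJ)/def2-SVP the trifluoromethyl member shows a reaction energy of -27.1 kcal/mol, the methoxymethyl member one of -21.6 kcal/mol; the two differ by 5.5 kcal/mol, with the trifluoromethyl member the lower.

The trifluoromethyl member's reaction energy at B3LYP-D3(BJ)/def2-TZVP amounts to -27.5 kcal/mol, the methoxymethyl member's to -22.0 kcal/mol; the difference comes to 5.5 kcal/mol, and the lower value belongs to the trifluoromethyl member.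

The difference, the methoxymethyl member's reaction energy less the trifluoromethyl member's, is itself a reaction energy: that of a formal exchange, the methoxymethyl member's reaction run forwards and the trifluoromethyl member's run backwards.

From B3LYP-D3(BJ)/def2-SVP to B3LYP-D3(BJ)/def2-TZVP, -0.4 kcal/mol is the shift of the trifluoromethyl member's reaction energy and -0.4 kcal/mol that of the methoxymethyl member's; the difference is +5.5 kcal/mol both times: unchanged to the tenth.

Within the class (275 counted pairs from 255 reactions), signs aside, the median is 0.5 kcal/mol for a reaction energy's shift and 0.4 kcal/mol for a difference's change, and 0.9 kcal/mol bounds the change in eight pairs out of ten; for the 200 pairs that can be ranked at B3LYP-D3(BJ)/def2-SVP, the ranking at B3LYP-D3(BJ)/def2-TZVP is the same in 189, reversed in none and too close to call in 11; this pair was itself counted for the class.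

In the case of one more pair from this class, the difference at B3LYP-D3(BJ)/def2-SVP is kept as the estimate at B3LYP-D3(BJ)/def2-TZVP, with 0.9 kcal/mol either way covering eight cases out of ten; the ranking is kept in 189 of 200 ranked pairs; a difference changes by 0.4 kcal/mol in the median, a reaction energy on its own shifts by 0.5 kcal/mol: more, though not twice as much; agreement between the two settings is counted; the accuracy of either level is a separate matter.

The rule holds exactly here: the difference is the same to the tenth at both settings; the ranking is the same both times: the trifluoromethyl member lies lower at B3LYP-D3(BJ)/def2-SVP and at B3LYP-D3(BJ)/def2-TZVP.

How often such an estimate holds was counted on some computed cases of the class; for further cases it may hold less often.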